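`c1ccc(C[C@@H:3]([CH:7]=[CH2:2])[O:6][C:4]#[N:1])cc1`

Let us begin with the bonds. N1-C2 forms, and O6-C3 breaks. That is the whole of what is made and lost between `c1ccc(C[C@@H:3]([CH:7]=[CH2:2])[O:6][C:4]#[N:1])cc1` and `c1ccc(C/[CH:3]=[CH:7]/[CH2:2][N:1]=[C:4]=[O:6])cc1`.

Now we follow the chain on the board. In the reactant, O6 sits on C3 and carries the cyano carbon C4, which ends in N1. C3 also bears the vinyl group, C7 and then C2, and the benzyl group, which stays as it is throughout. In the same step, N1-C4 drops to a double bond. C4-O6 rises to a double bond. C3-C7 rises to a double bond, and C7-C2 drops to a single bond. The cyanate oxygen ends as the terminal atom of an isocyanate group, and nitrogen now holds the methylene end C2.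

At the saddle point the reacting atoms form a ring of six atoms, which we trace as N1, C2, C7, C3, O6 and C4.

We need a convention for the energies, and we state it once: what follows is electronic energy at B3LYP-D3(BJ)/def2-SVP in the gas phase wherever nothing else is named, with each barrier counted from the reactant at its lowest located minimum.

Two questions stay open on the board. What does a single point at each of the two other levels do to the barrier? And how high does the barrier then stand at each of them?

We take the shifts before the barriers. For the first of the other levels, in electronic energy in the gas phase, the change from B3LYP-D3(BJ)/def2-SVP to ωB97X-D/6-311+G(d,p)//B3LYP-D3(BJ)/def2-SVP raises the barrier, counted from the reactant at its lowest located minimum, by 3.7 kcal/mol. For the second one, in electronic energy in the gas phase, the change from B3LYP-D3(BJ)/def2-SVP to ωB97X-D/def2-TZVP//B3LYP-D3(BJ)/def2-SVP raises the barrier, counted from the reactant at its lowest located minimum, by 4.1 kcal/mol.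

Now the barriers themselves, in that same order of levels: keeping the structures of the saddle point and of the minima on both sides as B3LYP-D3(BJ)/def2-SVP gave them, the barrier in electronic energy above the reactant at its lowest located minimum in the gas phase is 13.6 kcal/mol at B3LYP-D3(BJ)/def2-SVP, 17.3 kcal/mol at ωB97X-D/6-311+G(d,p) and 17.8 kcal/mol at ωB97X-D/def2-TZVP.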